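Look at the two structures with me, the way the forecaster did. The forecaster thought at once of one molecule closing onto the other through two new carbon-carbon bonds. What do the drawings themselves show? Partner A is `[CH2-:4][N+:8]#[C:2]c1ccccc1`, which bears C2, C4 and N8, and partner B is `[CH:1]#[C:9]C(F)(F)F`, which bears C1 and C9. In partner A the phenyl ring sits on C2, N8 stands in the middle with the formal positive charge, and C4 is the methylene end with the formal negative charge. In partner B the trifluoromethyl group sits on C9, and C1 is the end that carries a hydrogen. C2-C9 forms and C4-C1 forms, and a five-membered ring is drawn in the product `FC(F)(F)C1=CCN=C1c1ccccc1`.

How did the reasoning go from there? The forecaster reasoned that C4 would be the nucleophilic end of its molecule, which is probably a mistake, since in a nitrile ylide of this kind that end is usually the phenyl-bearing carbon, C2. It reasoned that the trifluoromethyl group would pull electron density out of the triple bond, so that C1 should be the place of attack. The forecaster argued that the negative character building up would then rest on C9, beside that group. From this it expected C4-C1 to be the shorter of the two forming bonds at the transition state, and it expected C2-C9 to be the longer one. On the barrier, the forecaster judged that the electronic cost should be small for such a pair. It thought that the remaining cost would be the entropy of bringing two molecules into one. The forecaster assumed a strongly exothermic reaction, since two pi bonds would become two sigma bonds in a ring. With that and a low barrier, it expected the transition state to lie early on the path.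

Now to the computed geometry, and you can take the two bonds one at a time. At the saddle point the optimised structure has C2-C9 measuring 2.51 Å at the transition state. For this distance, the forecast of 2.55 Å for C2-C9 is 0.04 Å longer than the calculated value and counts as a hit. What about the bond at the methylene end? The same structure shows C4-C1 measuring 2.52 Å. The forecast of 2.15 Å for C4-C1 is 0.37 Å shorter than the calculated value.

How far have these bonds come? One convention is needed here: by bond order is meant the Wiberg bond order in the IAO basis, by charge the IAO charge, at B3LYP-D3(BJ)/def2-SVP. On that scale, C2-C9 has covered 15% of the way to its product bond order at the transition state, and C4-C1 has covered 16% of the way to its product bond order. Where does that place the saddle point on the path? The blind forecast that the transition state would be early holds: this is an early transition state.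

How high is the climb? You need the convention for the energies: the level is ωB97M-V/def2-TZVP//B3LYP-D3(BJ)/def2-SVP in the gas phase and the energies are given in free energy (harmonic, 1 atm), unless something else is named; a barrier is counted from the separated molecules. The calculation finds a barrier in free energy (harmonic, 1 atm) above the separated molecules at ωB97M-V/def2-TZVP//B3LYP-D3(BJ)/def2-SVP in the gas phase that comes to 13.7 kcal/mol. Set against this number, the blind forecast of 17.0 kcal/mol for the barrier in free energy (harmonic, 1 atm) above the separated molecules at ωB97M-V/def2-TZVP//B3LYP-D3(BJ)/def2-SVP in the gas phase lies 3.3 kcal/mol over the calculated value.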